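In `C[C:8](=O)[O:3]/[C:4](C)=[N:9]/c1cccnc1`, O3 carries an acetyl group through C8, which bears a methyl group and a carbonyl oxygen. O3 is also bound to C4, which bears a second methyl group and a double bond to N9, and N9 carries a pyridine ring. The reaction as drawn is `C[C:8](=O)[O:3]/[C:4](C)=[N:9]/c1cccnc1>>C[C:8](=O)[N:9](c1cccnc1)[C:4](C)=[O:3]`. As drawn, from left to right, this step is a Mumm rearrangement. The new bond N9-C8 forms and O3-C8 breaks. C4-O3 rises to a double bond, and C4-N9 drops to a single bond.

The forecaster reasoned that the lone pair on N9 would be a moderate nucleophile. The pyridine ring was expected to lower its donating power slightly and to raise the barrier a little. The forecaster judged the acetyl carbon C8 to be a modest electrophile. The forecaster reasoned that the cyclic transition state would carry a noticeable cost. A barrier above that of a simple addition and below that of a bond homolysis would come from this. The forecaster argued that amide-type delocalization in the product would be worth more than that of the imidate. It reasoned that the carbon-oxygen double bond at C4 would be stronger than the ester single bond traded for it. The step should therefore run clearly downhill. Two carbonyl groups competing for one lone pair and the electron-poor ring should temper that gain.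

What follows is electronic energy at ωB97M-V/def2-TZVP on geometries from B3LYP-D3(BJ)/def2-SVP in the gas phase wherever nothing else is named, with each barrier counted from the reactant at its lowest located minimum. For the climb to the saddle point, the calculation finds a barrier of 20.2 kcal/mol in electronic energy above the reactant at its lowest located minimum at ωB97M-V/def2-TZVP//B3LYP-D3(BJ)/def2-SVP in the gas phase. The blind forecast of 27.0 kcal/mol for the barrier in electronic energy above the reactant at its lowest located minimum at ωB97M-V/def2-TZVP//B3LYP-D3(BJ)/def2-SVP in the gas phase lies 6.8 kcal/mol over the calculated value.

The next variable is the level of theory. Keeping the structures of the saddle point and of the minima on both sides as B3LYP-D3(BJ)/def2-SVP gave them, the barrier in electronic energy above the reactant at its lowest located minimum in the gas phase is 17.6 kcal/mol at B3LYP-D3(BJ)/def2-SVP, 18.8 kcal/mol at B3LYP/6-31G(d), 17.4 kcal/mol at PBE0-D3(BJ)/def2-TZVP, 19.9 kcal/mol at ωB97X-D/def2-SVP and 20.2 kcal/mol at ωB97M-V/def2-TZVP. Set against the level that supplied the structures, going from B3LYP-D3(BJ)/def2-SVP to B3LYP/6-31G(d)//B3LYP-D3(BJ)/def2-SVP, in electronic energy in the gas phase, raises the barrier, counted from the reactant at its lowest located minimum, by 1.2 kcal/mol. In the same comparison, going from B3LYP-D3(BJ)/def2-SVP to PBE0-D3(BJ)/def2-TZVP//B3LYP-D3(BJ)/def2-SVP, in electronic energy in the gas phase, moves the barrier, counted from the reactant at its lowest located minimum, by 0.2 kcal/mol, which counts as about the same. Finally, going from B3LYP-D3(BJ)/def2-SVP to ωB97X-D/def2-SVP//B3LYP-D3(BJ)/def2-SVP, in electronic energy in the gas phase, raises the barrier, counted from the reactant at its lowest located minimum, by 2.3 kcal/mol.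

The step leads to the imide product. The path closes with a -14.6 kcal/mol reaction energy in electronic energy between the minima at the two ends of the path at B3LYP-D3(BJ)/def2-SVP in the gas phase. The calculation also gives a -13.6 kcal/mol reaction energy in electronic energy between the minima at the two ends of the path at ωB97M-V/def2-TZVP//B3LYP-D3(BJ)/def2-SVP in the gas phase. Beside these stands a -11.8 kcal/mol reaction energy in electronic energy between the separate, relaxed molecules of the two sides at ωB97M-V/def2-TZVP//B3LYP-D3(BJ)/def2-SVP in the gas phase. The blind forecast of -12.0 kcal/mol for the reaction energy in electronic energy between the separate, relaxed molecules of the two sides at ωB97M-V/def2-TZVP//B3LYP-D3(BJ)/def2-SVP in the gas phase lies 0.2 kcal/mol under the calculated value and counts as a hit.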